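`C[Se@@:2](=[O:9])[C:4]1([CH:7]2CCCC2)CCC1`

Where do you look in this drawing? At selenium. Se2 carries a methyl group and the oxygen O9, and its third bond runs to C4. C4 sits in a cyclobutane ring and also bears a cyclopentyl group. That group is attached through its ring carbon C7, and C7 carries the hydrogen H7. Now write the step out: `C[Se@@:2](=[O:9])[C:4]1([CH:7]2CCCC2)CCC1>>C[Se:2][OH:9].C1C[C:4](=[C:7]2CCCC2)C1`. As drawn, from left to right, this step is a selenoxide syn elimination.

Which bonds have to change? The H7-O9 bond forms, while the H7-C7 bond and the C4-Se2 bond break. C7-C4 rises to a double bond, and Se2-O9 drops to a single bond. So you can see what the products must be: one molecule keeps selenium, its methyl group, O9 and H7, and the other holds the two rings.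

What would you guess from these structures alone? The forecaster pictured O9 reaching back for H7 and the carbon-selenium bond letting go in one motion. It reasoned that a basic oxygen and a long, weak carbon-selenium bond should keep the barrier down. It also reasoned that a tight hydrogen transfer should push the barrier up somewhat. And the energy of the whole step? The forecaster expected a clearly exothermic reaction from three gains: relief at the quaternary carbon C4, a highly substituted alkene and a strong new oxygen-hydrogen bond.

Now we need an energy, so let us fix what the word means. Unless something else is named, an energy here is an electronic energy at ωB97M-V/def2-TZVP on geometries from B3LYP-D3(BJ)/def2-SVP in the gas phase and a barrier is counted from the reactant at its lowest located minimum. How high is the saddle point, then? The calculation arrives at a 27.9 kcal/mol barrier in electronic energy above the reactant at its lowest located minimum at ωB97M-V/def2-TZVP//B3LYP-D3(BJ)/def2-SVP in the gas phase. The blind forecast of 21.0 kcal/mol for the barrier in electronic energy above the reactant at its lowest located minimum at ωB97M-V/def2-TZVP//B3LYP-D3(BJ)/def2-SVP in the gas phase came out 6.9 kcal/mol too low.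

What happens if you keep the same geometries and change the level? On the geometries optimised at B3LYP-D3(BJ)/def2-SVP, the saddle point's and those of the minima on both sides, the barrier in electronic energy above the reactant at its lowest located minimum in the gas phase comes to 19.5 kcal/mol at B3LYP-D3(BJ)/def2-SVP, 21.5 kcal/mol at B3LYP-D3(BJ)/6-31G(d), 21.1 kcal/mol at PBE0-D3(BJ)/def2-SVP, 25.4 kcal/mol at ωB97X-D/def2-SVP and 27.9 kcal/mol at ωB97M-V/def2-TZVP. Now set each level against the one that built the geometries. In electronic energy in the gas phase, the change from B3LYP-D3(BJ)/def2-SVP to B3LYP-D3(BJ)/6-31G(d)//B3LYP-D3(BJ)/def2-SVP raises the barrier, counted from the reactant at its lowest located minimum, by 2.0 kcal/mol. Next, in electronic energy in the gas phase, the change from B3LYP-D3(BJ)/def2-SVP to PBE0-D3(BJ)/def2-SVP//B3LYP-D3(BJ)/def2-SVP raises the barrier, counted from the reactant at its lowest located minimum, by 1.6 kcal/mol. Then, in electronic energy in the gas phase, the change from B3LYP-D3(BJ)/def2-SVP to ωB97X-D/def2-SVP//B3LYP-D3(BJ)/def2-SVP raises the barrier, counted from the reactant at its lowest located minimum, by 5.9 kcal/mol.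

And where does the step lead? The path shows a reaction energy that comes to -9.4 kcal/mol in electronic energy between the minima at the two ends of the path at ωB97M-V/def2-TZVP//B3LYP-D3(BJ)/def2-SVP in the gas phase. It also shows a reaction energy that comes to -13.1 kcal/mol in electronic energy between the minima at the two ends of the path at B3LYP-D3(BJ)/def2-SVP in the gas phase. The calculation adds a reaction energy that comes to 2.4 kcal/mol in electronic energy between the separate, relaxed molecules of the two sides at ωB97M-V/def2-TZVP//B3LYP-D3(BJ)/def2-SVP in the gas phase. The blind forecast of -14.0 kcal/mol for the reaction energy in electronic energy between the separate, relaxed molecules of the two sides at ωB97M-V/def2-TZVP//B3LYP-D3(BJ)/def2-SVP in the gas phase came out 16.4 kcal/mol too low.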